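A: Here is the step: `COC(OC)[C:3]#[N+:9][CH-:8]/[C:4](C1CC1)=[N:6]/C>>COC(OC)[c:3]1[n:6](C)[c:4](C2CC2)[cH:8][n:9]1`. C3 carries a carbon with two methoxy groups and is triply bonded to N9. N6 carries a methyl group and is doubly bonded to C4, which carries a cyclopropyl ring. C8 has one hydrogen and stands between N9 and C4. N9 bears a formal positive charge, C8 a formal negative one. As drawn, from left to right, this step is a ring closure of a C-imidoyl nitrile ylide to an imidazole.

B: What has to form, and what has to break?

A: One new bond forms, C3-N6. The product has a ring of five atoms. Nothing breaks as drawn. In the imidazole, C4-N6 drops to a single bond, C8-C4 rises to a double bond, and C3-N9 is drawn double where it stood triple.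

B: Then the open questions are these. How close are C3 and N6 at the saddle point? How much of the new bond exists there, and what has happened by then to the bonds around it?

A: Start with the new bond. By bond order is meant the Wiberg bond order in the IAO basis, by charge the IAO charge, at B3LYP-D3(BJ)/def2-SVP. The transition state has C3-N6 at 2.63 Å at the transition state and a bond order of 0.17 for C3-N6. C3-N6 has covered 9% of the way to its product bond order.

B: And C8-C4, C3-N9 and C4-N6 at that same point?

A: The optimised saddle point has a bond order of 1.13 for C8-C4, along with a bond order of 2.06 for C3-N9 and a bond order of 1.70 for C4-N6.

B: Does charge shift at the two ends of the new bond on the way there? Take C3.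

A: For that atom the calculation has 0.00 e on C3 at the reactant end of the path and 0.05 e on C3 at the transition state. At the nitrogen end it has -0.33 e on N6 at the reactant end of the path and -0.32 e on N6 at the transition state.

B: Where does all this place the saddle point between the two ends of the path?

A: This is an early transition state.

B: How high is it, and where does the step end?

A: Here the level is ωB97M-V/def2-TZVP//B3LYP-D3(BJ)/def2-SVP in the gas phase, energies are told in electronic energy and a barrier is measured from the minimum at the reactant end of the path, save where something else is named. The climb to the saddle point comes out as a barrier of 2.8 kcal/mol in electronic energy above the minimum at the reactant end of the path at ωB97M-V/def2-TZVP//B3LYP-D3(BJ)/def2-SVP in the gas phase. For the step as a whole, the calculation gives a -68.9 kcal/mol reaction energy in electronic energy between the minima at the two ends of the path at ωB97M-V/def2-TZVP//B3LYP-D3(BJ)/def2-SVP in the gas phase.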